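Six carbon atoms carry all the change in `CC(C)[C:4]([CH2:1][CH2:5][CH:9]=[CH2:7])=[CH2:8]`: C8, C4, C1, C5, C9 and C7. At the saddle point these reacting atoms form a ring of six in a chair shape. Along the chain, C8 is doubly bonded to C4, C4 is joined to C1, C1 to C5, C5 to C9, and C9 is doubly bonded to C7. The isopropyl group stands on C4 and stays there.

Which bonds must change? C7-C8 forms between the two methylene ends. C5-C1 breaks in the middle of the chain. C4-C8 drops to a single bond, and so does C7-C9. C1-C4 rises to a double bond, and so does C9-C5. The whole step is `CC(C)[C:4]([CH2:1][CH2:5][CH:9]=[CH2:7])=[CH2:8]>>CC(C)[C:4](=[CH2:1])[CH2:8][CH2:7][CH:9]=[CH2:5]`.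

What comes out of it? Written without labels, the product is `C=CCCC(=C)C(C)C`, and the reactant is `C=CCCC(=C)C(C)C`. The isopropyl group again stands on the inner carbon of a double bond with a methylene end, and a chain of two methylene groups again leads to a vinyl group.

How high is the saddle point, and how does the answer depend on the level at which the energy is taken? An energy needs its convention, and here the level is B3LYP-D3(BJ)/def2-SVP in the gas phase and the energies are given in electronic energy, unless something else is named; a barrier is counted from the reactant at its lowest located minimum. The saddle point and the minima on both sides were optimised at that level; every other level is a single point on those structures.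

What does the geometry's own level give? The chair saddle point stands at a barrier in electronic energy above the reactant at its lowest located minimum at B3LYP-D3(BJ)/def2-SVP in the gas phase that comes to 33.2 kcal/mol. Between the two sides the calculation finds a 0.4 kcal/mol reaction energy in electronic energy between the separate, relaxed molecules of the two sides at B3LYP-D3(BJ)/def2-SVP in the gas phase.

What remains when the dispersion term is left out? The result is a barrier in electronic energy above the reactant at its lowest located minimum at B3LYP/def2-SVP//B3LYP-D3(BJ)/def2-SVP in the gas phase that comes to 35.7 kcal/mol. Put as a shift, at B3LYP-D3(BJ)/def2-SVP, in electronic energy, the D3(BJ) dispersion term lowers the barrier, counted from the reactant at its lowest located minimum, by 2.5 kcal/mol. The two sides are then separated by a -0.3 kcal/mol reaction energy in electronic energy between the separate, relaxed molecules of the two sides at B3LYP/def2-SVP//B3LYP-D3(BJ)/def2-SVP in the gas phase.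

What does the next level say, with the basis set kept? It yields a barrier in electronic energy above the reactant at its lowest located minimum at M06-2X/def2-SVP//B3LYP-D3(BJ)/def2-SVP in the gas phase that comes to 37.5 kcal/mol, with a 1.0 kcal/mol reaction energy in electronic energy between the separate, relaxed molecules of the two sides at M06-2X/def2-SVP//B3LYP-D3(BJ)/def2-SVP in the gas phase. As for the shift, set against B3LYP-D3(BJ)/def2-SVP, M06-2X/def2-SVP//B3LYP-D3(BJ)/def2-SVP raises the barrier, counted from the reactant at its lowest located minimum, by 4.3 kcal/mol, both in electronic energy in the gas phase.

And the remaining level, which also changes the basis set? Here the computed values are a barrier in electronic energy above the reactant at its lowest located minimum at ωB97X-D/def2-TZVP//B3LYP-D3(BJ)/def2-SVP in the gas phase that comes to 39.1 kcal/mol and a 0.5 kcal/mol reaction energy in electronic energy between the separate, relaxed molecules of the two sides at ωB97X-D/def2-TZVP//B3LYP-D3(BJ)/def2-SVP in the gas phase. For this level, set against B3LYP-D3(BJ)/def2-SVP, ωB97X-D/def2-TZVP//B3LYP-D3(BJ)/def2-SVP raises the barrier, counted from the reactant at its lowest located minimum, by 5.9 kcal/mol, both in electronic energy in the gas phase.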